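Straight from the drawing: in `C[C:9]1=[C:7](c2ccccc2)[C@@H:8]2CC[C@H:3]1[C:4]2=[O:2]>>C[C:9]1=[CH:3]CC[CH:8]=[C:7]1c1ccccc1.[C-:4]#[O+:2]` a phenyl group sits on C7 and a methyl group on C9, the two carbons of the double bond C7-C9, and each of these carbons is joined to a ring-fusion carbon, C7 to C8 and C9 to C3.

The step drawn here, read from left to right, is a cheletropic loss of carbon monoxide from a cyclic ketone to a diene.

The reactant is a bridged bicyclic ketone. C8 and C3 are its two bridgeheads, each bearing one hydrogen, and three bridges link them: the carbonyl carbon C4 on its own, with O2 double-bonded to it; the two-carbon bridge of C7 and C9; and a two-carbon bridge of two methylene groups with no substituent on it. Leave out C4 and a six-membered ring remains: C8, C7, C9, C3 and the two methylene carbons. Each of the two rings that contain C4 is five-membered. C4 bears no hydrogen, and its three neighbours are C8, C3 and O2. The phenyl and methyl groups stand next to the bridgeheads, one on each side of the ring, and neither sits on a bridgehead. C8 and C3 are the two stereocentres as drawn.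

Two bonds break, C8-C4 and C3-C4, and nothing forms in their place. C4 departs with O2 as carbon monoxide, `[C-:4]#[O+:2]`, drawn with a triple bond between them, a formal negative charge on C4 and a formal positive charge on O2. The other product, `C[C:9]1=[CH:3]CC[CH:8]=[C:7]1c1ccccc1`, is a monocyclic diene: C8-C7 rises to a double bond, C9-C3 rises to a double bond, and C7-C9 drops to a single bond between them. C8 and C3 each bear one hydrogen and are stereocentres no longer.

Counted from the reactant at its lowest located minimum: electronic energies, gas phase, geometries from B3LYP-D3(BJ)/def2-SVP throughout.

This step's barrier is 37.7 kcal/mol at B3LYP/def2-SVP and 36.6 kcal/mol at B3LYP-D3(BJ)/def2-SVP: it moves by -1.1 kcal/mol.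

The class's own record, 378 steps computed alike: a median move of -1.1 kcal/mol, eight of ten from -1.8 kcal/mol to -0.6 kcal/mol: this step lies inside that span.

What to allow for on a next step of this class computed alike: 0.7 kcal/mol around the barrier at B3LYP/def2-SVP with the class's median added, as in eight of ten or more of these steps.

For this step too the sum came within the allowance: 36.6 kcal/mol, 0.0 kcal/mol from its barrier at B3LYP-D3(BJ)/def2-SVP.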